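I make molecules for a living, so I start with the drawing. At the reactant end of the path the molecule is the left side of this reaction: `C/[N:5]=[CH:2]/[O:7][c:3]1ccc(-c2ccccc2)cn1>>C[N:5]([CH:2]=[O:7])[c:3]1ccc(-c2ccccc2)cn1`. As drawn, from left to right, this step is a Chapman rearrangement. On the left stands a pyridine ring with a phenyl group on the ring carbon opposite C3. C3 is the ring carbon next to the ring nitrogen, and it holds O7. O7 is joined to C2, which bears one hydrogen and a double bond to N5, and N5 carries a methyl group. On the right, C3 holds N5 and the oxygen has left it. N5 now carries the methyl group, the ring and C2, and C2 bears one hydrogen and a double bond to O7. The pyridine ring has moved from oxygen to nitrogen, and the phenyl group and the methyl group stay on their atoms. At C3 the new bond C3-N5 forms and C3-O7 breaks. O7-C2 rises to a double bond and C2-N5 drops to a single bond.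

Now for the numbers: barriers are counted from the minimum at the reactant end of the path; unless something else is named they are given in electronic energy, in the gas phase, at B3LYP-D3(BJ)/def2-SVP. For the bonds, bond orders are Wiberg bond orders in the IAO basis and charges are IAO charges.

Where on the way across does the transition state lie? The transition state lies at 39% of the stretch of the path in which the bonds change. The atoms to watch there are C3, N5 and O7, and at 39% of the stretch of the path in which the bonds change the electronic energy at B3LYP-D3(BJ)/def2-SVP in the gas phase is 39.9 kcal/mol above the minimum at the reactant end of the path, with C3-N5 at 1.84 Å (bond order 0.49), C3-O7 at 1.72 Å (0.54). How high is that climb for anyone planning to run this? The calculation finds a barrier of 39.9 kcal/mol in electronic energy above the minimum at the reactant end of the path at B3LYP-D3(BJ)/def2-SVP in the gas phase. Beside it stands a barrier of 39.7 kcal/mol in electronic energy above the minimum at the reactant end of the path at ωB97M-V/def2-TZVP//B3LYP-D3(BJ)/def2-SVP in the gas phase.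

Do C3-N5 and C3-O7 change one after the other, or as a pair? Along the path C3-O7 and C3-N5 change together. The path has a single stage. Which of the two has come further at the transition state? At the transition state, C3-N5 and C3-O7 are about equally far along. How far along is that transition state overall? Judged by how far the bond changes have come, the transition state is central. Where does each of the two bonds reach its midpoint? C3-N5 is half changed at 41% of the stretch of the path in which the bonds change, and C3-O7 is half changed at 41% of that stretch.

Then look again at C3-N5 and C3-O7: at 98% of the stretch of the path in which the bonds change the electronic energy at B3LYP-D3(BJ)/def2-SVP in the gas phase is 10.2 kcal/mol below the minimum at the reactant end of the path, with C3-N5 at 1.43 Å (bond order 0.96), C3-O7 at 2.53 Å (0.01). The point at 98% of that stretch is not the path's end: its energy stands 13.7 kcal/mol above the minimum at the product end of the path. For the whole step, the calculation gives a reaction energy of -23.9 kcal/mol in electronic energy between the minima at the two ends of the path at B3LYP-D3(BJ)/def2-SVP in the gas phase.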